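`O=[N+]([O-])c1cccc([C@@H:6]2[CH2:1][CH:4]=[N:8]2)c1`

A nitrophenyl group sits on C6 of the reactant in `O=[N+]([O-])c1cccc([C@@H:6]2[CH2:1][CH:4]=[N:8]2)c1>>O=[N+]([O-])c1cccc(/[CH:6]=[N:8]/[CH:4]=[CH2:1])c1`. C6 also carries one hydrogen and is bonded to C1 and N8, so the aryl ring stands directly on a reacting atom. The nitro group stands meta on that aryl ring, and it is bonded to none of the reacting atoms. The reactant holds a four-membered ring made of C1, C4, N8 and C6. Within it, C1 is a methylene carbon and C4 carries one hydrogen and a double bond to N8.

As drawn, from left to right, this step is a four-electron ring opening of a 1-azetine.

Reading across the arrow, C1-C6 breaks. C4-N8 drops to a single bond. N8-C6 rises to a double bond, and C1-C4 rises to a double bond. The product is an open chain: the aryl ring stands on C6, and the sequence runs through N8 and C4 to a methylene end at C1.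

The saddle point of this step and the minima on both sides were optimised at B3LYP-D3(BJ)/def2-SVP, and every other level discussed here is a single point on those geometries. Two questions are open for this one saddle point. What barrier and what reaction energy does each level give? And what is the shift in the barrier against the level of the geometries?

Energies are given in electronic energy at B3LYP-D3(BJ)/def2-SVP in the gas phase, unless something else is named, and a barrier is counted from the reactant at its lowest located minimum. For the opening of the ring, the calculation gives a barrier in electronic energy above the reactant at its lowest located minimum at B3LYP-D3(BJ)/def2-SVP in the gas phase that comes to 26.7 kcal/mol. The two sides of the step stand apart by a -15.0 kcal/mol reaction energy in electronic energy between the separate, relaxed molecules of the two sides at B3LYP-D3(BJ)/def2-SVP in the gas phase.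

At the first single point, the calculation yields a barrier in electronic energy above the reactant at its lowest located minimum at M06-2X/6-31G(d)//B3LYP-D3(BJ)/def2-SVP in the gas phase that comes to 31.4 kcal/mol. Beside that barrier stands a -9.0 kcal/mol reaction energy in electronic energy between the separate, relaxed molecules of the two sides at M06-2X/6-31G(d)//B3LYP-D3(BJ)/def2-SVP in the gas phase. In electronic energy in the gas phase, the change from B3LYP-D3(BJ)/def2-SVP to M06-2X/6-31G(d)//B3LYP-D3(BJ)/def2-SVP raises the barrier, counted from the reactant at its lowest located minimum, by 4.8 kcal/mol.

The remaining two single points share one functional and differ in basis set. Taking the first member of this pair, the computed value is a barrier in electronic energy above the reactant at its lowest located minimum at ωB97X-D/def2-SVP//B3LYP-D3(BJ)/def2-SVP in the gas phase that comes to 32.5 kcal/mol. For the two sides, the same single point has a -7.9 kcal/mol reaction energy in electronic energy between the separate, relaxed molecules of the two sides at ωB97X-D/def2-SVP//B3LYP-D3(BJ)/def2-SVP in the gas phase. In electronic energy in the gas phase, the change from B3LYP-D3(BJ)/def2-SVP to ωB97X-D/def2-SVP//B3LYP-D3(BJ)/def2-SVP raises the barrier, counted from the reactant at its lowest located minimum, by 5.8 kcal/mol.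

The second member completes the series with a barrier in electronic energy above the reactant at its lowest located minimum at ωB97X-D/def2-TZVP//B3LYP-D3(BJ)/def2-SVP in the gas phase that comes to 31.2 kcal/mol. Its energy between the two sides is a -8.8 kcal/mol reaction energy in electronic energy between the separate, relaxed molecules of the two sides at ωB97X-D/def2-TZVP//B3LYP-D3(BJ)/def2-SVP in the gas phase. In electronic energy in the gas phase, the change from B3LYP-D3(BJ)/def2-SVP to ωB97X-D/def2-TZVP//B3LYP-D3(BJ)/def2-SVP raises the barrier, counted from the reactant at its lowest located minimum, by 4.5 kcal/mol.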